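Question: how far can the median barrier of a class stand in for the barrier of one of its members, judged on the closure of `C=C1C=CNC1(C)N` to `C=C1[C@@H]2[CH-][N@@H+]2[C@@]1(C)N`?

The answer starts from the drawings. The reactant `C=C1C(C)(N)[NH:4][CH:6]=[CH:2]1` is a ring of five atoms. In it N4, which bears a hydrogen, is bonded to C6, C6 is doubly bonded to C2, and C2 leads on to the ring carbon that carries the methylene group outside the ring. The remaining ring carbon holds a methyl group and an amino group, and it is bonded to N4. In the product `C=C1[C@](C)(N)[N@@H+:4]2[C@H:2]1[CH-:6]2` the atoms N4, C2 and C6 stand in a ring of three. N4 is drawn there with a positive formal charge and C6 with a negative one. One bond forms: N4-C2 is the new bond. C6-C2 drops to a single bond. Nothing breaks as drawn. At the saddle point the reacting atoms form a ring of three atoms.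

How high is the climb to a product with separated charges? Before the energies comes their convention: what follows is electronic energy at ωB97M-V/def2-TZVP on geometries from B3LYP-D3(BJ)/def2-SVP in the gas phase wherever nothing else is named, with each barrier counted from the minimum at the reactant end of the path. For this closure the calculation finds a 94.9 kcal/mol barrier in electronic energy above the minimum at the reactant end of the path at ωB97M-V/def2-TZVP//B3LYP-D3(BJ)/def2-SVP in the gas phase. The product end of the path is reached with a reaction energy of 86.6 kcal/mol in electronic energy between the minima at the two ends of the path at ωB97M-V/def2-TZVP//B3LYP-D3(BJ)/def2-SVP in the gas phase. As for the place of the saddle point on the path, the transition state is late.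

What was there to go on ahead of the calculation of this case? A card of related reactions serves here.

What makes these reactions one class: N4-C2 forms, and C6-C2 and N4-C6 change their bond order; one reactant molecule; the RGD1 data set, computed anew at B3LYP-D3(BJ)/def2-SVP. Nothing else is shared by rule. The numbers of the class are counted over 33 of the reactions of this class from the RGD1 data set that we have computed anew, drawn by lot, each with a path of our own that joins its two ends.

The anchor of the card is a median barrier of the class of 62.9 kcal/mol in electronic energy above the minimum at the reactant end of the path. Toward the upper end of the spread stands a 90th-percentile barrier of the class of 87.7 kcal/mol. The energies of reaction on the card have their own middle value, a median reaction energy of the class of 52.7 kcal/mol in electronic energy.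

Now the estimate itself: the class card's estimate of 62.7 kcal/mol for the barrier in electronic energy above the minimum at the reactant end of the path at ωB97M-V/def2-TZVP//B3LYP-D3(BJ)/def2-SVP in the gas phase, made without this reaction, came out 32.2 kcal/mol too low. How good is such an estimate over the reactions counted? The test of the card against itself yields a mean absolute error of 12.5 kcal/mol for the card's own estimate of the barrier in electronic energy (the median of the other members), each member left out in turn. In the same test, for 9% of the members the left-out estimate lies within two kcal/mol of the calculated barrier.

What remains is the geometry of the saddle point. How long is the forming bond there? The spread on the card runs from a 10th-percentile N4-C2 length of 1.74 Å at the transition states of the class to a 90th-percentile N4-C2 length of 1.94 Å. For the length in this case, the class card's estimate of 1.85 Å for N4-C2 at the transition state, made without this reaction, came out 0.11 Å too long. The optimised saddle point of this reaction has N4-C2 measuring 1.74 Å at the transition state.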